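`CC(=O)[N-:2]/[N+:7](C)=[N:3]/C.C=CC[CH:8]=[CH2:9]`

Two bonds have to be made, N3-C8 and N2-C9, and the drawing of the step shows where: `CC(=O)[N-:2]/[N+:7](C)=[N:3]/C.C=CC[CH:8]=[CH2:9]>>C=CC[C@@H:8]1[N:3](C)[N:7](C)[N:2](C(C)=O)[CH2:9]1`. N3-N7 drops to a single bond, and C8-C9 drops to a single bond. I read the left side like this. N2 carries the acetyl group and the formal negative charge, N7 in the middle carries a methyl group and the formal positive charge, and N3 at the other end carries a methyl group. On the partner, C8 bears the allyl chain and C9 is the methylene end. The alkene at the end of the allyl chain is drawn unchanged in the product, so it is a bystander in this step. The product has a five-membered ring made of N2, N7, N3, C8 and C9, with the three nitrogens in a row.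

The step drawn here, read from left to right, is a 1,3-dipolar cycloaddition of an azimine to an alkene.

The saddle point of this step has the exo shape, and it and the minima on both sides were optimised at B3LYP-D3(BJ)/def2-SVP. Every other level below is a single point on those geometries. Anyone planning this ring closure has three plain questions. How high is the barrier? How much energy does the ring closure release? And how far do those two numbers move when the level changes and the structures stay put?

Unless something else is named, an energy here is an electronic energy at B3LYP-D3(BJ)/def2-SVP in the gas phase, and a barrier is counted from the separated molecules. The calculation gives the step a barrier in electronic energy above the separated molecules at B3LYP-D3(BJ)/def2-SVP in the gas phase that comes to 2.3 kcal/mol. The ring closure comes with a reaction energy of -44.8 kcal/mol in electronic energy between the separate, relaxed molecules of the two sides at B3LYP-D3(BJ)/def2-SVP in the gas phase.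

Now I keep these structures and change to B3LYP/6-31G(d). Here the step carries a barrier in electronic energy above the separated molecules at B3LYP/6-31G(d)//B3LYP-D3(BJ)/def2-SVP in the gas phase that comes to 14.0 kcal/mol. For the finished ring, the calculation has a reaction energy of -34.0 kcal/mol in electronic energy between the separate, relaxed molecules of the two sides at B3LYP/6-31G(d)//B3LYP-D3(BJ)/def2-SVP in the gas phase. Set against B3LYP-D3(BJ)/def2-SVP, B3LYP/6-31G(d)//B3LYP-D3(BJ)/def2-SVP raises the barrier, counted from the separated molecules, by 11.8 kcal/mol, both in electronic energy in the gas phase.

Next I stay on those structures and take M06-2X/6-31G(d). The step now carries a barrier in electronic energy above the separated molecules at M06-2X/6-31G(d)//B3LYP-D3(BJ)/def2-SVP in the gas phase that comes to 3.8 kcal/mol. For the finished ring, this single point has a reaction energy of -51.6 kcal/mol in electronic energy between the separate, relaxed molecules of the two sides at M06-2X/6-31G(d)//B3LYP-D3(BJ)/def2-SVP in the gas phase. Set against B3LYP-D3(BJ)/def2-SVP, M06-2X/6-31G(d)//B3LYP-D3(BJ)/def2-SVP raises the barrier, counted from the separated molecules, by 1.5 kcal/mol, both in electronic energy in the gas phase. Outside that comparison, ωB97M-V/def2-TZVP, which benchmarks usually find more accurate, gives this step a barrier of 9.0 kcal/mol and a reaction energy of -45.8 kcal/mol on the same geometries.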